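`C[Si](C)(C)[N:8]=[N+:5]=[N-:9].C[C:6](C#N)=[CH2:2]`

Five atoms make up the ring in which the bonds change: N8, N5 and N9 of the azide, and C6 and C2 of the alkene. The whole reaction reads `C[Si](C)(C)[N:8]=[N+:5]=[N-:9].C[C:6](C#N)=[CH2:2]>>C[Si](C)(C)[N:8]1[N:5]=[N:9][C@@:6](C)(C#N)[CH2:2]1`. The azide `C[Si](C)(C)N=[N+]=[N-]`, labelled `C[Si](C)(C)[N:8]=[N+:5]=[N-:9]`, holds a chain of three nitrogen atoms. N8 bears the trimethylsilyl group, a silicon atom with three methyl groups. N5 stands in the middle of the chain and carries a formal positive charge. N9 is the terminal atom of the chain, has no substituent and carries a formal negative charge. The alkene `C=C(C)C#N`, labelled `C[C:6](C#N)=[CH2:2]`, is a nitrile with a carbon-carbon double bond next to the cyano group. Its C2 is a methylene end with two hydrogen atoms. Its C6 is the substituted end and bears a methyl group and the cyano group. Two bonds form in this step: N8-C2 joins the silylated nitrogen to the methylene end, and N9-C6 joins the terminal nitrogen to the substituted carbon. In the same step, N8-N5 drops to a single bond and C2-C6 drops to a single bond. The product `C[C@]1(C#N)CN([Si](C)(C)C)N=N1`, labelled `C[Si](C)(C)[N:8]1[N:5]=[N:9][C@@:6](C)(C#N)[CH2:2]1`, is a triazoline, a five-membered ring of three nitrogen atoms and two carbon atoms. Its one ring double bond lies between N5 and N9. The trimethylsilyl group stays on N8, outside the ring. C2 is a ring methylene group between N8 and C6. The methyl group and the cyano group both end up on C6, which is also bonded to N9 and C2. With these four different partners, C6 is a stereocentre, drawn here in one configuration.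

A card of this reaction's class is counted over 46 reactions that we have computed ourselves, each with a path that joins its two ends; each is, as drawn, a 1,3-dipolar cycloaddition of an azide to an alkene; all of them are computed here along the path that bonds the substituted carbon of the alkene to the terminal nitrogen of the azide, and pair an azide with a 1,1-disubstituted alkene. At ωB97M-V/def2-TZVP//B3LYP-D3(BJ)/def2-SVP in the gas phase, all energies are electronic; a barrier counts from the separated molecules. On the card the middle eight tenths of the barriers run from 15.7 kcal/mol to 22.0 kcal/mol, around a median of 19.2 kcal/mol. The card's test on itself: each member is left out in turn and given the median of the others; the mean absolute error is 2.5 kcal/mol, and 33% of the estimates lie within two kcal/mol. The card's estimate for this reaction, made without it, comes to 19.2 kcal/mol. The barrier from the calculation itself is 21.9 kcal/mol. That lies at the upper edge of the span of the card's middle eight tenths. The estimate is 2.7 kcal/mol too low; this miss is about as large as the card's mean error, 2.5 kcal/mol. At the saddle point, for N8-C2 eight of ten of the card's reactions have 2.02 Å to 2.18 Å, the card estimates 2.14 Å, and the calculation gives 2.00 Å; for N9-C6 eight of ten of the card's reactions have 2.14 Å to 2.28 Å, the card estimates 2.18 Å, and the calculation gives 2.21 Å. The saddle point is early, judged by how far the bond changes have come.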